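Start from the bonds: in `C[C:5]1(C)[CH:2]=[C:8](c2ccc(C#N)cc2)[CH:7]=[CH:9][S:4]1>>C[C:5](C)=[CH:2]/[C:8](c1ccc(C#N)cc1)=[CH:7]\[CH:9]=[S:4]`, S4-C5 has to break, and the drawing asks for no bond to form. As drawn, from left to right, this step is a six-electron ring opening of a 2H-thiopyran, in which the bond from sulfur to the saturated ring carbon breaks, to an open-chain thiocarbonyl compound with a cis middle double bond. The reactant is a six-membered ring of one sulfur and five carbons, read round as S4, C5, C2, C8, C7, C9. Its saturated carbon, C5, carries two methyl groups and is tied to S4 on one side and to C2 on the other. C2 bears one hydrogen and stands in a double bond to C8. C8 carries the aryl substituent, a phenyl ring with a cyano group at the para position, and has a single bond to C7. C7 and C9 each bear one hydrogen and share the other ring double bond, and C9 closes the ring through a single bond to S4. S4 has only its two ring bonds. When S4-C5 breaks, the ring is gone and an open chain runs from S4 to C5. S4-C9 rises to a double bond, which makes sulfur the terminal atom of a thiocarbonyl group on C9. C5-C2 rises to a double bond, and C5 now ends the chain with its two methyl groups. C8-C7 rises to a double bond in the middle of the chain, with the aryl substituent on C8. C2-C8 drops to a single bond, and C7-C9 drops to a single bond. Barriers from the reactant at its lowest located minimum, in electronic energy, in the gas phase, on geometries optimised at B3LYP-D3(BJ)/def2-SVP. The barrier of this step: 21.7 kcal/mol at B3LYP-D3(BJ)/def2-SVP; 30.3 kcal/mol at ωB97M-V/def2-TZVP; the move, +8.6 kcal/mol. The 290 steps of its class computed alike show +8.0 kcal/mol in the median for that change, eight of ten between +7.2 kcal/mol and +8.5 kcal/mol: this step lies over the upper end of that span. For a next step computed alike, put the ωB97M-V/def2-TZVP barrier at the B3LYP-D3(BJ)/def2-SVP barrier plus the class's median, allowance 0.8 kcal/mol: eight of ten or more of the steps counted came within the allowance. The bare distance between this step's two barriers is 8.6 kcal/mol; the sum with the median is 29.7 kcal/mol, 0.6 kcal/mol the distance left: within the allowance; the allowance is the longer of the span's two sides from the median, so a step beyond the end nearer the median can still lie within the allowance. This step is itself among the 290 steps counted.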